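How high is the barrier of this step, when one saddle point can be quoted as several numbers?

Let us start with what is drawn: `Fc1ccccc1/[CH:2]=[CH:9]/[CH2:6][B:3]1OCCO1>>Fc1ccccc1[C@@H:2]([CH:9]=[CH2:6])[B:3]1OCCO1`. On the left, B3 sits on C6, a methylene end, and C6 is joined to C9. C9 carries a double bond to C2, and C2 bears the ortho-fluorophenyl group. The two oxygen atoms on boron belong to a five-membered ring. On the right, B3 sits on C2, next to the ortho-fluorophenyl group, and C6 has become the end of a vinyl group. B3-C2 forms and B3-C6 breaks, while C6-C9 rises to a double bond and C9-C2 drops to a single bond.

As drawn, from left to right, this step is a 1,3-borotropic shift of an allylboron compound.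

Before any calculation, what might one say? The forecaster reasoned that the two oxygen atoms would feed lone-pair density into the empty p orbital on boron. That donation should weaken the contact of boron with the allyl ends in the transition state, and the step should slow down. For the energy of the step, the double bond conjugated with the ring should stabilize the reactant. The product would lose that conjugation, and the forecaster mistakenly reasoned that its boron bond to the more substituted carbon should win part of the loss back, whereas boron normally prefers the less substituted carbon. The forecaster expected the product to end uphill of the reactant.

Now we need a convention: unless something else is named, an energy here is an electronic energy at ωB97M-V/def2-TZVP on geometries from B3LYP-D3(BJ)/def2-SVP in the gas phase, and a barrier is counted from the reactant at its lowest located minimum. On that footing the calculation places the saddle point at a barrier of 40.4 kcal/mol in electronic energy above the reactant at its lowest located minimum at ωB97M-V/def2-TZVP//B3LYP-D3(BJ)/def2-SVP in the gas phase. The blind forecast of 30.0 kcal/mol for the barrier in electronic energy above the reactant at its lowest located minimum at ωB97M-V/def2-TZVP//B3LYP-D3(BJ)/def2-SVP in the gas phase came out 10.4 kcal/mol too low.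

Let us now walk through the kinds of energy. Zero-point energy comes first, as a barrier of 39.4 kcal/mol in electronic energy with zero-point energy above the reactant at its lowest located minimum at ωB97M-V/def2-TZVP//B3LYP-D3(BJ)/def2-SVP in the gas phase. The enthalpy of activation is the enthalpy difference between saddle point and reactant, which adds zero-point and thermal energy to the electronic difference. Here the calculation has a barrier of 38.7 kcal/mol in enthalpy above the reactant at its lowest located minimum at ωB97M-V/def2-TZVP//B3LYP-D3(BJ)/def2-SVP in the gas phase. Free energy comes next, as a barrier of 42.5 kcal/mol in free energy (harmonic, 1 atm) above the reactant at its lowest located minimum at ωB97M-V/def2-TZVP//B3LYP-D3(BJ)/def2-SVP in the gas phase. Treating the low modes separately yields a barrier of 41.0 kcal/mol in free energy (low modes after Grimme, 1 atm) above the reactant at its lowest located minimum at ωB97M-V/def2-TZVP//B3LYP-D3(BJ)/def2-SVP in the gas phase. The standard state is the last choice, and it gives a barrier of 42.5 kcal/mol in free energy (harmonic, 1 M) above the reactant at its lowest located minimum at ωB97M-V/def2-TZVP//B3LYP-D3(BJ)/def2-SVP in the gas phase. Its counterpart with the low modes treated separately is a barrier of 41.0 kcal/mol in free energy (low modes after Grimme, 1 M) above the reactant at its lowest located minimum at ωB97M-V/def2-TZVP//B3LYP-D3(BJ)/def2-SVP in the gas phase.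

You should also ask where the count begins. The path has a minimum at its reactant end, and that minimum is a starting point of its own. Counting from there yields a barrier of 40.2 kcal/mol in electronic energy above the minimum at the reactant end of the path at ωB97M-V/def2-TZVP//B3LYP-D3(BJ)/def2-SVP in the gas phase.

Finally, where does the step lead? The path shows a reaction energy of 4.2 kcal/mol in electronic energy between the minima at the two ends of the path at ωB97M-V/def2-TZVP//B3LYP-D3(BJ)/def2-SVP in the gas phase. The geometry level shows a reaction energy of 5.8 kcal/mol in electronic energy between the minima at the two ends of the path at B3LYP-D3(BJ)/def2-SVP in the gas phase. The calculation also has a reaction energy of 3.2 kcal/mol in electronic energy between the separate, relaxed molecules of the two sides at ωB97M-V/def2-TZVP//B3LYP-D3(BJ)/def2-SVP in the gas phase. The blind forecast of 3.0 kcal/mol for the reaction energy in electronic energy between the separate, relaxed molecules of the two sides at ωB97M-V/def2-TZVP//B3LYP-D3(BJ)/def2-SVP in the gas phase came out 0.2 kcal/mol too low, which counts as a hit.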